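Groups on and next to the reacting atoms can be read straight off the structures: `[CH:7]#[N+:3][NH-:9].CN(C)C(=O)[C:8](C)=[CH2:1]>>CN(C)C(=O)[C@@:8]1(C)[NH:9][N:3]=[CH:7][CH2:1]1`.

The step drawn here, read from left to right, is a 1,3-dipolar cycloaddition of a nitrile imine to an alkene.

What does the nitrile imine carry at its reacting atoms? It is a chain of three heavy atoms. C7 is the carbon end, with one hydrogen, and a triple bond joins it to N3. N3 bears the formal positive charge and no hydrogen, and a single bond joins it to N9. N9, the nitrogen end, bears one hydrogen and the formal negative charge. Beyond hydrogen, no substituent stands on any of the three.

What does the alkene carry? Its double bond joins C1 and C8. C1 is a methylene end, with two hydrogens and no other group. C8 holds both substituents: a methyl group and the dimethylamide group, whose carbonyl carbon is bonded directly to C8. The amide nitrogen bears two methyl groups.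

Which ends meet? Two bonds form. C7 meets the methylene end, and C7-C1 is a new bond. N9 meets the substituted alkene carbon, and N9-C8 is a new bond. At the saddle point the reacting atoms C7, C1, C8, N9 and N3 form a ring of five atoms.

What becomes of the multiple bonds? C7-N3 drops to a double bond, and C1-C8 drops to a single bond. The formal charges on N3 and N9 are gone.

What is new in the product? It holds a five-membered ring with two adjacent nitrogens. C8 is now a stereocentre, bearing the methyl group, the dimethylamide group, N9 and C1.

Both barriers count from the separated molecules, at B3LYP-D3(BJ)/def2-SVP in the gas phase, with geometries and harmonic frequencies of that level; in this class two molecules meet at the saddle point.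

Zero-point energy is what a molecule's vibrations keep at absolute zero; a barrier takes in its change from starting point to saddle point.

In electronic energy 2.4 kcal/mol, with zero-point energy 4.0 kcal/mol: this reaction's correction comes to +1.6 kcal/mol.

Four in five of 176 counted reactions of the class show a correction from +0.8 kcal/mol to +1.6 kcal/mol, median +1.4 kcal/mol.

Among these reactions a correction of +1.4 kcal/mol brought the electronic barrier to the one with zero-point energy, within a margin of 0.6 kcal/mol, in at least four cases in five.

2.4 kcal/mol plus 1.4 kcal/mol makes 3.8 kcal/mol; computed: 4.0 kcal/mol; the gap, 0.2 kcal/mol, lies inside the margin.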